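Which atoms make up the ring in which the bonds change in `CC(C)/[CH:5]=[S+:4]/[O-:8].FC(F)(F)[CH:2]=[CH2:3]>>CC(C)[C@@H:5]1[S:4][O:8][CH2:3][C@H:2]1C(F)(F)F`?

The step drawn here, read from left to right, is a 1,3-dipolar cycloaddition of a sulfine (a thiocarbonyl oxide) to an alkene. This sulfine has two forms, and this step starts from the one with the larger group on carbon across from the oxygen; its barrier and reaction energy count from that form alone.

At the saddle point the reacting atoms form a ring of five: C5, S4, O8, C3 and C2. The transition state is exo, with the trifluoromethyl group as the reference group.

What does each molecule bring to that ring? The sulfine `CC(C)/[CH:5]=[S+:4]/[O-:8]` brings the chain C5, S4, O8. C5 bears an isopropyl group and a hydrogen and is double-bonded to S4; S4 carries the formal positive charge and O8 the formal negative one. The alkene `[CH2:3]=[CH:2]C(F)(F)F` brings C2 and C3. C2 bears the trifluoromethyl group and a hydrogen, and C3 is a methylene end.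

Which bonds change? C5-C2 forms, and O8-C3 forms. C5-S4 drops to a single bond, and C2-C3 drops to a single bond.

What is new in the product `CC(C)[C@@H:5]1[S:4][O:8][CH2:3][C@H:2]1C(F)(F)F`? It has a five-membered ring and carries no formal charges. C5 and C2 are now stereocentres, bearing the isopropyl and trifluoromethyl groups.

One level throughout, B3LYP-D3(BJ)/def2-SVP, gas phase, geometries and harmonic frequencies included; in this class two molecules meet at the saddle point; each barrier is taken from the separated molecules. Zero-point energy is what a molecule's vibrations keep at absolute zero; a barrier takes in its change from starting point to saddle point. The electronic barrier of this step, 6.9 kcal/mol, becomes 8.4 kcal/mol with zero-point energy: the correction amounts to +1.5 kcal/mol. +1.5 kcal/mol is the median correction over 491 of the class's steps, and +1.3 kcal/mol to +1.8 kcal/mol holds four in five of them; the step told here lies inside that range. With only the electronic barrier of a further step in hand: add 1.5 kcal/mol, keep 0.3 kcal/mol as margin; at least four of five counted steps lay inside. Checked on this step itself: 8.4 kcal/mol from the rule, 8.4 kcal/mol from the calculation, a distance of 0.0 kcal/mol, inside the margin. Oxidised sulfur needs a larger basis than def2-SVP. This step's electronic barrier is better taken from ωB97M-V/def2-TZVP, which on the same geometries gives 19.0 kcal/mol.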